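`COC[C@@:2]1(F)[CH:6]=[CH:5][C:3]1=O`

The starting material is a ring of four carbons with a ketone on it. C3 is the carbonyl carbon, joined on one side to C5 and on the other to C2. C2 is a stereocentre and carries the two groups that count here, a fluorine and a methoxymethyl group. C5 and C6 each carry one hydrogen and share the ring's double bond, and C6 is joined to C2. Both groups on C2 therefore sit right beside the bond that has to go.

With labels, the step reads `COC[C@@:2]1(F)[CH:6]=[CH:5][C:3]1=O>>COC/[C:2](F)=[CH:6]\[CH:5]=[C:3]=O`. C3-C2 breaks and the ring opens. C3-C5 rises to a double bond, giving a ketene at one end of the chain. C6-C2 rises to a double bond, and C5-C6 drops to a single bond. Both paths share this same list of bond changes, and they part only in the shape of the alkene between C2 and C6. The E-alkene path runs from `COC[C@@:2]1(F)[CH:6]=[CH:5][C:3]1=O` to `COC/[C:2](F)=[CH:6]\[CH:5]=[C:3]=O`, with the methoxymethyl group on the same side of that alkene as C5. The Z-alkene path runs from `COC[C@:2]1(F)[CH:6]=[CH:5][C:3]1=O` to `COC/[C:2](F)=[CH:6]/[CH:5]=[C:3]=O`, with fluorine on the same side as C5. The reactants drawn for the two paths are mirror images, but either enantiomer can take either path.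

The forecaster reasoned that the two groups on C2 would have to turn opposite ways during a conrotatory opening. It reasoned that the group ending up on the same side as C5 would be the one turning inward. That would send the methoxymethyl group inward on the E-alkene path and fluorine inward on the Z-alkene path. The forecaster thought that the filled lone pairs of an inward fluorine would repel the breaking bond. An outward fluorine should sit harmlessly at the edge and might even help by mixing with the emptying end of that bond. The forecaster judged that an inward methoxymethyl group would bear only a small penalty. The forecaster expected that the E-alkene path would have the lower barrier, and it guessed a size for the gap.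

What follows is electronic energy at ωB97M-V/def2-TZVP on geometries from B3LYP-D3(BJ)/def2-SVP in the gas phase wherever nothing else is named, with each barrier counted from the reactant at its lowest located minimum. As for the two barriers, the blind forecast that the E-alkene path would have the lower barrier holds: the barrier in electronic energy above the reactant at its lowest located minimum at ωB97M-V/def2-TZVP//B3LYP-D3(BJ)/def2-SVP in the gas phase on the E-alkene path, 28.5 kcal/mol, is lower than that on the Z-alkene path, 36.8 kcal/mol.

The E-alkene path is favoured over the Z-alkene path, of the paths computed: the barrier in electronic energy above the reactant at its lowest located minimum at ωB97M-V/def2-TZVP//B3LYP-D3(BJ)/def2-SVP in the gas phase of the Z-alkene path lies 8.3 kcal/mol above that of the E-alkene path. Now the size of that gap. The blind forecast of 6.0 kcal/mol for the gap by which the E-alkene path would lie below the other, both barriers taken in electronic energy above the reactant at its lowest located minimum at ωB97M-V/def2-TZVP//B3LYP-D3(BJ)/def2-SVP in the gas phase, came out 2.3 kcal/mol too small.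

Next come the transition states themselves. Charges are IAO charges and bond orders are Wiberg bond orders in the IAO basis, at B3LYP-D3(BJ)/def2-SVP. Around the breaking bond, the two paths are about the same in the C3-C2 distance, the charge on C3 and the charge on C2, all at the transition state. Along the reaction path, the E-alkene transition state is late, and the Z-alkene transition state is central.

At the product end of the two paths stand the relaxed open chains, and the reaction energy in electronic energy between the separate, relaxed molecules of the two sides at ωB97M-V/def2-TZVP//B3LYP-D3(BJ)/def2-SVP in the gas phase on the Z-alkene path, -3.9 kcal/mol, is lower than that on the E-alkene path, -2.4 kcal/mol. A second pair of barriers remains to be read: the barrier in electronic energy above the reactant at its lowest located minimum at B3LYP-D3(BJ)/def2-SVP in the gas phase on the E-alkene path, 24.5 kcal/mol, is lower than that on the Z-alkene path, 32.7 kcal/mol.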